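`[NH:1]=[CH2:8].C/C(N)=[N:7]\[C:5]#N`

Keep your eye on C8-N7, N1-C5, N7-C5 and C8-N1 as you read this reaction: `[NH:1]=[CH2:8].C/C(N)=[N:7]\[C:5]#N>>C/C(N)=[N:7]/[CH2:8][NH:1][C:5]#N`. Its class: steps of two public data sets, computed anew, in which bonds between the same elements form, break and change their order in the same pattern.

What are the two molecules? One partner, `[NH:1]=[CH2:8]`, is methanimine: N1 carries one hydrogen, C8 carries two, and a double bond joins them. Neither atom bears anything else. The other partner, `C/C(N)=[N:7]\[C:5]#N`, is an amidine with a cyano group on its imine nitrogen. Read it from the left: one carbon bears a methyl group and an amino group and has a double bond to N7. N7 bears the cyano group through C5, and C5 has a triple bond to its own nitrogen. All of the species are drawn neutral.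

What has to happen? The cyano group has to change its nitrogen. N7-C5 breaks. C8-N7 forms, so the methylene carbon of the imine attaches to the amidine nitrogen. N1-C5 forms, so the cyano group attaches to the imine nitrogen. C8-N1 drops to a single bond.

Which atoms take part? N7, C8, N1 and C5 are the reacting atoms, and at the transition state they form a ring of four atoms. What stays where it is? The methyl and amino groups remain on their carbon, that carbon has its double bond to N7 on both sides of the arrow, and C5 has its triple bond on both sides too.

In the product, `C/C(N)=[N:7]/[CH2:8][NH:1][C:5]#N`, C8 is a methylene group between N7 and N1, and N1 bears one hydrogen and the cyano group.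

Electronic energies in the gas phase, barriers from the separated molecules; both levels on geometries from B3LYP-D3(BJ)/def2-SVP. From M06-2X/def2-TZVP to ωB97M-V/def2-TZVP this step's barrier goes from 49.0 kcal/mol to 48.6 kcal/mol: by -0.4 kcal/mol. The class's own record, 106 steps computed alike: a median move of -0.8 kcal/mol, eight of ten from -1.7 kcal/mol to 0.0 kcal/mol: this step lies inside that span. In eight of ten or more of these steps the class's median, added to the barrier at M06-2X/def2-TZVP, gave the barrier at ωB97M-V/def2-TZVP to within 0.9 kcal/mol: on a next step of the class computed alike allow for that much. For this step the sum is 48.2 kcal/mol and the barrier at ωB97M-V/def2-TZVP 48.6 kcal/mol: 0.4 kcal/mol apart, within the allowance; without the median added the miss is 0.4 kcal/mol; this step is one of the 106 steps counted.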